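The task is to follow the step `C[N+:9](=[CH2:7])[N-:2]C(=O)C(F)(F)F.N#CC[C:5]#[CH:6]>>C[N:9]1[CH2:7][CH:6]=[C:5](CC#N)[N:2]1C(=O)C(F)(F)F` along its path and to state where its transition state lies and how high its barrier is.

Two bonds have to be made, C7-C6 and N2-C5. C7-N9 drops to a single bond. C6-C5, a triple bond in `C#CCC#N`, is a double bond in the ring as drawn. These four bonds are the ones to keep in view.

The structures show which atoms meet. In `C[N+:9](=[CH2:7])[N-:2]C(=O)C(F)(F)F`, N9 carries the methyl group and the formal positive charge. It is joined to the methylene carbon C7 by a double bond and to N2 by a single bond. N2 carries the formal negative charge and the trifluoroacetyl group. In `N#CC[C:5]#[CH:6]`, C6 is the alkyne carbon that bears hydrogen, and C5 carries the cyanomethyl group. The new bonds therefore link C7 to the hydrogen-bearing carbon C6 and link N2 to C5, the carbon with the cyanomethyl group.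

The drawn product is `C[N:9]1[CH2:7][CH:6]=[C:5](CC#N)[N:2]1C(=O)C(F)(F)F`. Its ring is five-membered and it carries no formal charges. The ring runs through N2, N9, C7, C6 and C5, and N2-N9 stays a ring bond. The methyl group remains on N9, the trifluoroacetyl group on N2 and the cyanomethyl group on C5.

As drawn, from left to right, this step is a 1,3-dipolar cycloaddition of an azomethine imine to an alkyne.

The level is B3LYP-D3(BJ)/def2-SVP in the gas phase and the energies are given in electronic energy, unless something else is named; a barrier is counted from the complex of the two partners. Also, by bond order is meant the Wiberg bond order in the IAO basis.

In the calculation, the atoms to look at are C7 and C6, and N2 and C5: the point at 25% of the stretch of the path in which the bonds change has an electronic energy at B3LYP-D3(BJ)/def2-SVP in the gas phase of 8.8 kcal/mol above the complex of the two partners, with 2.40 Å for C7-C6 (bond order 0.19), 2.39 Å for N2-C5 (0.14).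

Where does the transition state lie? The transition state is reached at 33% of the stretch of the path in which the bonds change.

How high is the barrier? The computed climb comes out as a barrier above the complex of the two partners, in electronic energy at B3LYP-D3(BJ)/def2-SVP in the gas phase that comes to 9.4 kcal/mol, beside a barrier above the complex of the two partners, in electronic energy at ωB97M-V/def2-TZVP//B3LYP-D3(BJ)/def2-SVP in the gas phase that comes to 12.3 kcal/mol.

How far have the two forming bonds changed at the transition state? At the transition state the two forming bonds stand, on average, at 24% of their change in bond order; under 40% counts as early and over 60% as late, so it is early; the per cent of the stretch measures something else, the place on the way.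

The path runs in one stage.

For the new ring bonds C7-C6 and N2-C5, the calculation finds that the point at 97% of the stretch of the path in which the bonds change has an electronic energy at B3LYP-D3(BJ)/def2-SVP in the gas phase of 47.9 kcal/mol below the complex of the two partners, with 1.55 Å for C7-C6 (bond order 0.98), 1.55 Å for N2-C5 (0.91).

From the point at 97% of that stretch the energy has 12.9 kcal/mol yet to fall to the minimum at the product end of the path. The step has a -60.8 kcal/mol reaction energy between the minima at the two ends of the path, in electronic energy at B3LYP-D3(BJ)/def2-SVP in the gas phase.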